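Note to self: start from the drawing, `C[C:1]1=[C:5](CC#N)[C@H:9]2CC[C@@H:3]1[C:6]2=[O:2]>>C[C:1]1=[CH:3]CC[CH:9]=[C:5]1CC#N.[C-:6]#[O+:2]`. C1 carries a methyl group and C5 a cyanomethyl group, and these two carbons share the double bond of the reactant. The cyano group stands one methylene away from C5. C3 is the bridgehead next to C1, C9 is the bridgehead next to C5, and each bears one hydrogen. The carbonyl carbon C6, with O2 on it, bridges C3 and C9. A saturated two-carbon link also joins C3 and C9.

As drawn, from left to right, this step is a cheletropic loss of carbon monoxide from a cyclic ketone to a diene.

Reading the two sides: C9-C6 and C3-C6 break, and C6 leaves with O2 as carbon monoxide. C9-C5 and C1-C3 each rise to a double bond, C6-O2 rises to a triple bond, and C5-C1 drops to a single bond. The product keeps a six-membered ring, now holding a diene with the methyl and cyanomethyl groups on its two inner carbons.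

How high is the climb, and where does the step end? The forecaster reasoned that the alkene opposite the carbonyl bridge would assist the departing carbonyl. It pictured both breaking bonds stretching in one early, symmetric transition state. It expected an easy extrusion from that help. The forecaster reasoned that the pinched angles of the bicyclic skeleton would relax. It thought that conjugation in the new diene and the stability of carbon monoxide would add to that. It expected a clearly exothermic step.

Now the calculation. Unless something else is named, an energy here is an electronic energy at ωB97M-V/def2-TZVP on geometries from B3LYP-D3(BJ)/def2-SVP in the gas phase, and a barrier is counted from the reactant at its lowest located minimum. The calculation gives a barrier in electronic energy above the reactant at its lowest located minimum at ωB97M-V/def2-TZVP//B3LYP-D3(BJ)/def2-SVP in the gas phase that comes to 39.5 kcal/mol. The blind forecast of 19.0 kcal/mol for the barrier in electronic energy above the reactant at its lowest located minimum at ωB97M-V/def2-TZVP//B3LYP-D3(BJ)/def2-SVP in the gas phase was 20.5 kcal/mol too low.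

The count has a second starting point, and with it the step shows a barrier in electronic energy above the minimum at the reactant end of the path at ωB97M-V/def2-TZVP//B3LYP-D3(BJ)/def2-SVP in the gas phase that comes to 39.5 kcal/mol.

Next, the level of theory. The barrier in electronic energy above the reactant at its lowest located minimum in the gas phase, always with the saddle point and the minima on both sides as optimised at B3LYP-D3(BJ)/def2-SVP, comes to 36.1 kcal/mol at B3LYP-D3(BJ)/def2-SVP, 40.5 kcal/mol at PBE0-D3(BJ)/def2-TZVP, 41.8 kcal/mol at ωB97X-D/6-311+G(d,p), 44.0 kcal/mol at ωB97X-D/def2-SVP and 39.5 kcal/mol at ωB97M-V/def2-TZVP. Against the geometry's own level, in electronic energy in the gas phase, the change from B3LYP-D3(BJ)/def2-SVP to PBE0-D3(BJ)/def2-TZVP//B3LYP-D3(BJ)/def2-SVP raises the barrier, counted from the reactant at its lowest located minimum, by 4.3 kcal/mol. The next comparison has the same form: in electronic energy in the gas phase, the change from B3LYP-D3(BJ)/def2-SVP to ωB97X-D/6-311+G(d,p)//B3LYP-D3(BJ)/def2-SVP raises the barrier, counted from the reactant at its lowest located minimum, by 5.7 kcal/mol. Last of these, in electronic energy in the gas phase, the change from B3LYP-D3(BJ)/def2-SVP to ωB97X-D/def2-SVP//B3LYP-D3(BJ)/def2-SVP raises the barrier, counted from the reactant at its lowest located minimum, by 7.9 kcal/mol.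

Now the end of the step. The path has a reaction energy in electronic energy between the minima at the two ends of the path at ωB97M-V/def2-TZVP//B3LYP-D3(BJ)/def2-SVP in the gas phase that comes to 6.4 kcal/mol. The same path also shows a reaction energy in electronic energy between the minima at the two ends of the path at B3LYP-D3(BJ)/def2-SVP in the gas phase that comes to 8.3 kcal/mol. The step closes with a reaction energy in electronic energy between the separate, relaxed molecules of the two sides at ωB97M-V/def2-TZVP//B3LYP-D3(BJ)/def2-SVP in the gas phase that comes to 8.8 kcal/mol. The blind forecast of -18.0 kcal/mol for the reaction energy in electronic energy between the separate, relaxed molecules of the two sides at ωB97M-V/def2-TZVP//B3LYP-D3(BJ)/def2-SVP in the gas phase was 26.8 kcal/mol too low.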